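`C[c:5]1[n:4][n:6][n:1](-c2ccc(-c3cccc(Cl)c3)cc2)[n:7]1`

Which bonds of this tetrazole go, in what order, and at what energy cost?

Good question, and the drawing gets us started before any number comes in. The ring has five atoms: C5, N4, N6, N1 and N7. C5 carries a methyl group. N1 carries a phenyl ring, and that ring bears a chlorophenyl group at its para position. N7 has no group of its own and sits between C5 and N1, joined to both. N4 and N6 form the neighbouring pair on the other side, with N4 on C5 and N6 on N1. The reaction as drawn is `C[c:5]1[n:4][n:6][n:1](-c2ccc(-c3cccc(Cl)c3)cc2)[n:7]1>>C[C:5]#[N+:7][N-:1]c1ccc(-c2cccc(Cl)c2)cc1.[N:4]#[N:6]`. As drawn, from left to right, this step is a loss of dinitrogen from a 2,5-disubstituted tetrazole to a nitrile imine.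

Reading the two sides against each other, two bonds break: C5-N4 and N1-N6. The pair N4 and N6 leaves as dinitrogen, while C5, N7 and N1 stay joined as a chain.

Now take the view of a forecaster who saw only the structures. The forecaster reasoned that the ring would have to give up its stabilisation. It argued that the new triple bond in dinitrogen and conjugation with the aryl ring on N1 would pay against that cost. The forecaster judged the height of the barrier from that balance. The forecaster pictured C5-N4 as a single bond and the nitrogen-nitrogen bonds as having more multiple-bond character, a mistaken contrast: the ring is aromatic, and in its Kekulé form N1-N6 and N1-N7 are single just as C5-N4 is. It expected C5-N4 to lengthen first, with N1-N6 following as the dinitrogen pivoted away. The forecaster reasoned that opening the ring should push the transition state past the midpoint. It thought that forming dinitrogen would pull it back, and it concluded that the transition state would be central. It also expected no intermediate, with a path in one stage.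

Let us walk the path. Barriers are counted from the minimum at the reactant end of the path; unless something else is named they are given in electronic energy, in the gas phase, at B3LYP-D3(BJ)/def2-SVP. For the bonds, the bond orders are of Wiberg's kind, in the IAO basis.

Keep your eye on the two breaking bonds, C5-N4 and N1-N6. At 25% of the stretch of the path in which the bonds change the electronic energy at B3LYP-D3(BJ)/def2-SVP in the gas phase is 26.8 kcal/mol above the minimum at the reactant end of the path, with C5-N4 at 1.40 Å (bond order 1.14), N1-N6 at 1.82 Å (0.73).

Which of these two bonds moves ahead of the other?

The blind forecast that C5-N4 would change before N1-N6 along the path does not hold: along the path N1-N6 changes before C5-N4. N1-N6 is half changed at 31% of the stretch of the path in which the bonds change, and C5-N4 is half changed at 55% of that stretch. The blind forecast that the path would run in one stage holds: along the path the bonds change in one stage.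

Where does the transition state lie?

The transition state lies at 60% of the stretch of the path in which the bonds change. The blind forecast that the transition state would be central does not hold: judged by how far the bond changes have come, the transition state is late.

How high is that saddle point? The climb to it comes to a 38.7 kcal/mol barrier in electronic energy above the minimum at the reactant end of the path at B3LYP-D3(BJ)/def2-SVP in the gas phase. Beside that figure stands a 46.5 kcal/mol barrier in electronic energy above the minimum at the reactant end of the path at ωB97M-V/def2-TZVP//B3LYP-D3(BJ)/def2-SVP in the gas phase. As for the height, the blind forecast of 40.0 kcal/mol for the barrier in electronic energy above the minimum at the reactant end of the path at B3LYP-D3(BJ)/def2-SVP in the gas phase lies 1.3 kcal/mol over the calculated value and counts as a hit.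

Past the saddle point, read C5-N4 and N1-N6 once more. At 97% of the stretch of the path in which the bonds change the electronic energy at B3LYP-D3(BJ)/def2-SVP in the gas phase is 26.4 kcal/mol above the minimum at the reactant end of the path, with C5-N4 at 2.41 Å (bond order 0.07), N1-N6 at 2.48 Å (0.07).

At 97% of that stretch the path is not yet at its end: the energy there lies 8.5 kcal/mol above the minimum at the product end of the path. The calculation gives a reaction energy in electronic energy between the minima at the two ends of the path at B3LYP-D3(BJ)/def2-SVP in the gas phase that comes to 17.9 kcal/mol.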